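`O=C1CC[N+:6](=[CH2:9])[N-:8]1.C=CC[CH:2]=[CH2:1]>>C=CC[C@H:2]1[CH2:9][N:6]2CCC(=O)[N:8]2[CH2:1]1`

`O=C1CC[N+:6](=[CH2:9])[N-:8]1.C1CC1[CH:2]=[CH2:1]>>O=C1CC[N:6]2[CH2:9][C@H:2](C3CC3)[CH2:1][N:8]12`

The two reactions shown share their class: either one, taken from left to right as drawn, is a 1,3-dipolar cycloaddition of an azomethine imine to an alkene.

One group is all that differs: the allyl member carries an allyl group on C2, the cyclopropyl member a cyclopropyl group on C2. On the left-hand side of each reaction stand two separate molecules, and one of them is the same azomethine imine in both. It is a five-membered ring with two adjacent nitrogens. N6 bears the positive charge and is double-bonded to the methylene end C9; N8 bears the negative charge and is joined to the carbonyl carbon. The other molecule is the alkene, with C2 double-bonded to the methylene end C1. On the right-hand side stands one molecule, with two five-membered rings sharing a nitrogen-nitrogen bond. Two bonds are new there: C9-C2 and N8-C1. C9-N6 drops to a single bond, C2-C1 drops to a single bond, and the charges on N6 and N8 are gone. The new ring is made of N6, C9, C2, C1 and N8. The changed group sits directly on C2, an atom whose bonds change: on the left-hand side at one end of the double bond to C1, on the right-hand side on a ring atom bonded to C9 and C1.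

One definition serves both members: right-hand side less left-hand side, taken between the separate, relaxed molecules of the two sides; the level B3LYP-D3(BJ)/def2-SVP and electronic energy are common to the four reaction energies; reactants and products keep their gas-phase structures, and the solvent model is applied to these in a single-point calculation; lower means further towards the negative; at 1.0 kcal/mol or less apart, two reaction energies are too close to call.

In the gas phase, -43.6 kcal/mol is computed as the reaction energy of the allyl member, -41.8 kcal/mol as that of the cyclopropyl member: the allyl member is lower in reaction energy by 1.8 kcal/mol.

The allyl member's reaction energy in a conductor-like polarizable continuum model of toluene amounts to -40.5 kcal/mol, the cyclopropyl member's to -38.5 kcal/mol; the allyl member's reaction energy is the lower of the two, by 2.0 kcal/mol.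

Subtracting the allyl member's reaction energy from the cyclopropyl member's gives the energy of a formal exchange: the cyclopropyl member's reaction forwards, the allyl member's backwards.

The step from the gas phase to the conductor-like model of toluene changes the reaction energy of the allyl member by +3.1 kcal/mol and that of the cyclopropyl member by +3.3 kcal/mol; the difference was +1.8 kcal/mol and becomes +2.0 kcal/mol: a change of 0.2 kcal/mol.

In this class, where 113 pairs of 146 reactions are counted, a reaction energy shifts by 2.3 kcal/mol in the median, a difference by 0.5 kcal/mol (sizes only); eight in ten differences change by 0.8 kcal/mol at most; ranking is possible in the gas phase for 82 pairs: in the conductor-like model of toluene the ranking comes out the same in 75, opposite in none, too close to call in 7; this pair is part of that count.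

For a pair of the class that was not counted, no correction is applied: the difference in the gas phase is taken over in the conductor-like model of toluene, and eight times out of ten that misses by 0.8 kcal/mol or less; the lower member stays the lower in 75 of 82 pairs that can be ranked; the 0.5 kcal/mol of a difference compares with 2.3 kcal/mol for a reaction energy on its own: at least double; the accuracy of the continuum model is not what these counts test.

This pair's own difference changes by 0.2 kcal/mol between the two settings, within the rule's 0.8 kcal/mol; the ranking is the same both times: the allyl member lies lower in the gas phase and in the conductor-like model of toluene.

How often such an estimate holds was counted on some computed cases of the class; for further cases it may hold less often.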